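The question: how high is the barrier of the step `CC[N:3](/[CH:6]=[N:7]/COC)[C:1](C)=O>>CC/[N:3]=[CH:6]/[N:7](COC)[C:1](C)=O`, and how does the figure change with its starting point, its level and its medium?

In the reactant, N3 carries an ethyl group, the acetyl group through its carbonyl carbon C1, and C6. C6 bears one hydrogen and is doubly bonded to N7, and N7 carries a methoxymethyl group. In the product, the acetyl group stands on N7, and the ethyl group stays on N3. In the drawing, C1-N7 forms and C1-N3 breaks in the same step, N3-C6 rises to a double bond, and C6-N7 drops to a single bond.

As drawn, from left to right, this step is a 1,3-shift of an acyl group between the two nitrogens of an amidine.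

How high does the saddle point between these two structures stand? From which minimum is that height counted? How does it respond to a change of level on the same geometries, and to a continuum solvent?

Here the level is ωB97M-V/def2-TZVP//B3LYP-D3(BJ)/def2-SVP in the gas phase, energies are told in electronic energy and a barrier is measured from the reactant at its lowest located minimum, save where something else is named. The saddle point of this step presents a barrier of 40.7 kcal/mol at ωB97M-V/def2-TZVP//B3LYP-D3(BJ)/def2-SVP in the gas phase, in electronic energy, above the reactant at its lowest located minimum.

Now the starting point of the count. The minimum at the reactant end of the path is a starting point of its own, and from there the same saddle point shows a barrier of 36.8 kcal/mol at ωB97M-V/def2-TZVP//B3LYP-D3(BJ)/def2-SVP in the gas phase, in electronic energy, above the minimum at the reactant end of the path.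

Next comes the level of theory, with the structures left untouched. With the saddle point and the minima on both sides kept as optimised at B3LYP-D3(BJ)/def2-SVP, the barrier in electronic energy above the reactant at its lowest located minimum in the gas phase comes to 39.2 kcal/mol at B3LYP-D3(BJ)/def2-SVP, 43.1 kcal/mol at M06-2X/def2-TZVP, 38.0 kcal/mol at PBE0-D3(BJ)/def2-SVP, 40.3 kcal/mol at ωB97X-D/def2-TZVP and 40.7 kcal/mol at ωB97M-V/def2-TZVP.

Three of these levels can each be held against the one that produced the geometries. Set against B3LYP-D3(BJ)/def2-SVP, M06-2X/def2-TZVP//B3LYP-D3(BJ)/def2-SVP raises the barrier, counted from the reactant at its lowest located minimum, by 3.9 kcal/mol; both barriers are in electronic energy in the gas phase. In the second comparison, set against B3LYP-D3(BJ)/def2-SVP, PBE0-D3(BJ)/def2-SVP//B3LYP-D3(BJ)/def2-SVP lowers the barrier, counted from the reactant at its lowest located minimum, by 1.2 kcal/mol; both barriers are in electronic energy in the gas phase. In the third, set against B3LYP-D3(BJ)/def2-SVP, ωB97X-D/def2-TZVP//B3LYP-D3(BJ)/def2-SVP raises the barrier, counted from the reactant at its lowest located minimum, by 1.1 kcal/mol; both barriers are in electronic energy in the gas phase.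

The last question is the medium, and four continuum calculations answer it. Going from the gas phase to a conductor-like polarizable continuum model of acetonitrile at B3LYP-D3(BJ)/def2-SVP, in electronic energy, lowers the barrier, counted from the reactant at its lowest located minimum, by 1.7 kcal/mol. Going from the gas phase to the SMD (solvation model based on density) continuum model of acetonitrile at B3LYP-D3(BJ)/def2-SVP, in electronic energy, lowers the barrier, counted from the reactant at its lowest located minimum, by 1.8 kcal/mol. The other solvent comes next. Going from the gas phase to a conductor-like polarizable continuum model of toluene at B3LYP-D3(BJ)/def2-SVP, in electronic energy, moves the barrier, counted from the reactant at its lowest located minimum, by 0.9 kcal/mol: the two values count as about the same. Going from the gas phase to the SMD (solvation model based on density) continuum model of toluene at B3LYP-D3(BJ)/def2-SVP, in electronic energy, lowers the barrier, counted from the reactant at its lowest located minimum, by 1.4 kcal/mol.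

Where does the step lead? The step has a reaction energy of -1.1 kcal/mol at B3LYP-D3(BJ)/def2-SVP in the gas phase, in electronic energy, between the minima at the two ends of the path. The step shows a reaction energy of -0.9 kcal/mol at ωB97M-V/def2-TZVP//B3LYP-D3(BJ)/def2-SVP in the gas phase, in electronic energy, between the minima at the two ends of the path.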